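`C[C@:4]12[C@@H]([N+](=O)[O-])[C@H](C3CC3)[C@H:1]([N:2]=[N:6]1)[N:5]=[N:9]2`

Start at the two bridgehead atoms of the bicycle, C4 and C1. C4 carries a methyl group and has no hydrogen. Its carbon neighbour in the ring carries a nitro group, with the formal positive charge on nitrogen and the formal negative charge on one oxygen. C1 carries a single hydrogen, and its carbon neighbour in the ring carries a cyclopropyl group. Those two substituted carbons are bonded to each other and make up one of the three bridges between C4 and C1. The other two bridges are pairs of nitrogen atoms, each pair joined by a double bond: N6 and N2 in one, N9 and N5 in the other. N6 and N9 are both bonded to C4; N2 and N5 are both bonded to C1. Every bridge holds two atoms, so each ring of the bicycle has six members.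

The reaction as drawn is `C[C@:4]12[C@@H]([N+](=O)[O-])[C@H](C3CC3)[C@H:1]([N:2]=[N:6]1)[N:5]=[N:9]2>>C[C:4]1=[N:6][N:2]=[CH:1][C@@H](C2CC2)[C@@H]1[N+](=O)[O-].[N:5]#[N:9]`. The step drawn here, read from left to right, is a retro-Diels-Alder loss of dinitrogen from the bicyclic adduct of an azine and an alkene. Two bonds break, C4-N9 and N5-C1. Atoms N5 and N9 leave as `N#N`. The six-membered ring that stays is `C[C:4]1=[N:6][N:2]=[CH:1][C@@H](C2CC2)[C@@H]1[N+](=O)[O-]`, and it still carries the methyl, nitro and cyclopropyl groups. In that ring C4-N6 rises to a double bond, C1-N2 rises to a double bond, and N2-N6 drops to a single bond.

Now for the path itself. For every number along it, energies are given in electronic energy at B3LYP-D3(BJ)/def2-SVP in the gas phase, unless something else is named, and a barrier is counted from the minimum at the reactant end of the path. By bond order is meant the Wiberg bond order in the IAO basis.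

Look at C4-N9 and N5-C1, the two bonds that tie the leaving nitrogen pair to the bridgeheads. At 2% of the stretch of the path in which the bonds change the electronic energy at B3LYP-D3(BJ)/def2-SVP in the gas phase is 1.8 kcal/mol above the minimum at the reactant end of the path, with C4-N9 at 1.56 Å (bond order 0.89), N5-C1 at 1.52 Å (0.92).

Where does the transition state lie? The transition state comes at 29% of the stretch of the path in which the bonds change. The path runs in one stage.

How long are C4-N9 and N5-C1 at that point? At 29% of the stretch of the path in which the bonds change the electronic energy at B3LYP-D3(BJ)/def2-SVP in the gas phase is 8.7 kcal/mol above the minimum at the reactant end of the path, with C4-N9 at 1.84 Å (bond order 0.54), N5-C1 at 1.77 Å (0.60).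

How far have the two breaking bonds changed in bond order there? At the transition state the two breaking bonds stand, on average, at 41% of their change in bond order; under 40% counts as early and over 60% as late, so it is central; the per cent of the stretch measures something else, the place on the way.

How high does the climb go? The climb comes out as an 8.7 kcal/mol barrier in electronic energy above the minimum at the reactant end of the path at B3LYP-D3(BJ)/def2-SVP in the gas phase. Beside it stands an 11.9 kcal/mol barrier in electronic energy above the minimum at the reactant end of the path at ωB97M-V/def2-TZVP//B3LYP-D3(BJ)/def2-SVP in the gas phase.

Turn now to N9 and N5, the two atoms that leave, and to their contacts with C4 and C1 on the product side of the barrier. At 75% of the stretch of the path in which the bonds change the electronic energy at B3LYP-D3(BJ)/def2-SVP in the gas phase is 11.8 kcal/mol below the minimum at the reactant end of the path, with C4-N9 at 2.28 Å (bond order 0.10), N5-C1 at 2.25 Å (0.11). The path goes on beyond the point at 75% of that stretch: the energy there is still 25.6 kcal/mol above the minimum at the product end of the path. The step has a reaction energy in electronic energy between the minima at the two ends of the path at B3LYP-D3(BJ)/def2-SVP in the gas phase that comes to -37.4 kcal/mol.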